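Bonds to account for in `O=[S:3]1(=O)[CH2:4][CH:1]=[CH:5][C@@H:9]1c1ccccc1Cl>>O=[S:3]=O.Clc1ccccc1/[CH:9]=[CH:5]/[CH:1]=[CH2:4]`: C4-S3 and C9-S3 break in this one step as drawn, and the sulfur leaves with its two oxygens as sulfur dioxide. The reactant is a five-membered cyclic sulfone, with one sulfur and four carbons in the ring. S3 is joined to C4 and C9 and carries two doubly bonded oxygens. C4 is a methylene carbon with no other group on it. C1 and C5 carry one hydrogen each and share the ring's double bond. C9 is the stereocentre: it bears one hydrogen and an ortho-chlorophenyl group, with the chlorine on the aryl carbon next to the one attached to C9. Along the four-carbon chain, C1-C5 drops to a single bond, while C4-C1 and C5-C9 each rise to a double bond. What is new in the organic product is an open-chain diene: C4 is now a terminal methylene, and C9 is a doubly bonded carbon with one hydrogen and the aryl group, on a double bond drawn (E).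
For this reaction's class there is a card (the numbers of one class's reactions, counted together), made from 34 reactions that we computed ourselves; as drawn, each is a cheletropic loss of sulfur dioxide from a 3-sulfolene to a diene; all of them start from a 3-sulfolene with groups at positions 2 and 3, or 2 and 4, or a 2-substituted or 2,2-disubstituted 3-sulfolene; of each the card counts the path that forms the new stereogenic double bond in the (E) form. All energies here are electronic, at ωB97M-V/def2-TZVP//B3LYP-D3(BJ)/def2-SVP in the gas phase, and a barrier is measured from the minimum at the reactant end of the path. The card's median barrier is 32.2 kcal/mol, and eight of ten of its barriers lie between 28.8 kcal/mol and 37.3 kcal/mol. Estimating each member by the median of all the others gives a mean absolute error of 2.6 kcal/mol, and 47% of the members come out within two kcal/mol. Estimated from the other members alone, this reaction's barrier is 32.2 kcal/mol. Computed for this reaction itself, the barrier is 28.8 kcal/mol. This reaction's barrier falls at the lower edge of the span of eight of ten of the card's barriers, within 0.1 kcal/mol of that end. Estimate and calculation lie 3.4 kcal/mol apart, the estimate too high; on the mean the card errs by 2.6 kcal/mol, so this miss is the larger. Of the two breaking bonds the card counts, in each reaction, the shorter and the longer; at the saddle point, in eight of ten of the card's reactions the shorter breaking bond (C4-S3 here) measures between 2.07 Å and 2.28 Å; the card's estimate is 2.15 Å, the calculated length 2.22 Å; in eight of ten of the card's reactions the longer breaking bond (C9-S3 here) measures between 2.40 Å and 2.49 Å; the card's estimate is 2.46 Å, the calculated length 2.41 Å.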